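In the diene `CC(=O)O/[CH:9]=[CH:7]/[CH:2]=[CH2:5]` an acetoxy group sits on C9, the other terminus C5 is an unsubstituted methylene end, and C7 and C2 lie between them. In the five-membered lactone `O=C1OC[CH:6]=[CH:8]1` the ring carbonyl carbon is attached to C8, while C6 is joined to the ring methylene group next to the ring oxygen. The product `CC(=O)O[C@H:9]1[CH:7]=[CH:2][CH2:5][C@@H:6]2COC(=O)[C@@H:8]21` shows what must happen. C5-C6 forms and C9-C8 forms, C2-C7 rises to a double bond, and C5-C2, C7-C9 and C6-C8 each drop to a single bond. The reacting atoms make up a ring of six atoms at the transition state, and the approach treated is the exo one.

The forecaster reasoned that the oxygen lone pair of the acetoxy group feeds density into the diene and should make it more reactive than a bare diene. The forecaster judged that the lactone carbonyl draws density out of the alkene, and it thought the two partners a matched pair whose barrier would lie below that of an unactivated pair. It reasoned that the lactone would be only a moderate partner and that its ring would constrain the approach. For the reaction energy, the forecaster expected the gain usual when two pi bonds become two sigma bonds. It thought that gain would be trimmed by the fused lactone ring and by the acetoxy group's lost conjugation with the diene.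

On conventions, energies are given in electronic energy at ωB97M-V/def2-TZVP//B3LYP-D3(BJ)/def2-SVP in the gas phase, unless something else is named, and a barrier is counted from the separated molecules. For the saddle point the calculation gives a barrier of 18.1 kcal/mol in electronic energy above the separated molecules at ωB97M-V/def2-TZVP//B3LYP-D3(BJ)/def2-SVP in the gas phase. Against this value, the blind forecast of 21.0 kcal/mol for the barrier in electronic energy above the separated molecules at ωB97M-V/def2-TZVP//B3LYP-D3(BJ)/def2-SVP in the gas phase lies 2.9 kcal/mol over the calculated value. The two sides of the reaction are separated by a reaction energy of -43.2 kcal/mol in electronic energy between the separate, relaxed molecules of the two sides at ωB97M-V/def2-TZVP//B3LYP-D3(BJ)/def2-SVP in the gas phase. The blind forecast of -38.0 kcal/mol for the reaction energy in electronic energy between the separate, relaxed molecules of the two sides at ωB97M-V/def2-TZVP//B3LYP-D3(BJ)/def2-SVP in the gas phase lies 5.2 kcal/mol over the calculated value.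

The same saddle point carries other numbers at other levels: with the saddle point and the minima on both sides kept as optimised at B3LYP-D3(BJ)/def2-SVP, the barrier in electronic energy above the separated molecules in the gas phase comes to 10.5 kcal/mol at B3LYP-D3(BJ)/def2-SVP, 17.6 kcal/mol at M06-2X/def2-TZVP, 14.9 kcal/mol at ωB97X-D/def2-SVP and 18.1 kcal/mol at ωB97M-V/def2-TZVP. Relative to the geometry's own level, going from B3LYP-D3(BJ)/def2-SVP to M06-2X/def2-TZVP//B3LYP-D3(BJ)/def2-SVP, in electronic energy in the gas phase, raises the barrier, counted from the separated molecules, by 7.0 kcal/mol. Likewise, going from B3LYP-D3(BJ)/def2-SVP to ωB97X-D/def2-SVP//B3LYP-D3(BJ)/def2-SVP, in electronic energy in the gas phase, raises the barrier, counted from the separated molecules, by 4.3 kcal/mol. The medium comes next: going from the gas phase to a conductor-like polarizable continuum model of toluene at B3LYP-D3(BJ)/def2-SVP, in electronic energy, raises the barrier, counted from the separated molecules, by 1.2 kcal/mol, and going from the gas phase to the SMD (solvation model based on density) continuum model of toluene at B3LYP-D3(BJ)/def2-SVP, in electronic energy, raises the barrier, counted from the separated molecules, by 1.5 kcal/mol. For acetonitrile, going from the gas phase to a conductor-like polarizable continuum model of acetonitrile at B3LYP-D3(BJ)/def2-SVP, in electronic energy, raises the barrier, counted from the separated molecules, by 2.0 kcal/mol, and going from the gas phase to the SMD (solvation model based on density) continuum model of acetonitrile at B3LYP-D3(BJ)/def2-SVP, in electronic energy, raises the barrier, counted from the separated molecules, by 1.7 kcal/mol.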